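`C/[N:3]=[N+:8](\C)[N-:9]C(=O)C(F)(F)F.Cl[C:5]#[CH:4]>>C[N:3]1[N:8](C)[N:9](C(=O)C(F)(F)F)[C:5](Cl)=[CH:4]1`

`C/[N:3]=[N+:8](\C)[N-:9]C1CCC1.Cl[C:5]#[CH:4]>>C[N:3]1[N:8](C)[N:9](C2CCC2)[C:5](Cl)=[CH:4]1`

Taken from left to right as drawn, the one reaction is a 1,3-dipolar cycloaddition of an azimine to an alkyne and so is the other.

The trifluoroacetyl member and the cyclobutyl member share the same alkyne and the same chain of three nitrogens. On the left-hand side of each stand two separate molecules. One is the azimine, an open chain N3, N8, N9 with a methyl group on N3 and another on N8, a plus charge on N8 and a minus charge on N9. The other is the alkyne, with hydrogen on C4 and chlorine on C5. On the right-hand side of each stands one molecule, a five-membered ring of N3, N8, N9, C5 and C4, and those two formal charges are gone. The right-hand side has two bonds that the left-hand side lacks: N3-C4 forms and N9-C5 forms. N3-N8 drops to a single bond, and C4-C5, a triple bond on the left, is a double bond on the right.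

The one group that is changed sits on N9. The trifluoroacetyl member carries there a trifluoroacetyl group, bound through its carbonyl carbon; the cyclobutyl member carries a cyclobutyl group, bound through a ring carbon. On both sides of each reaction, the group stands directly on an atom whose bonds change.

Gas phase and electronic energy are common to the four reaction energies; both reaction energies are defined alike: the difference between the separate, relaxed molecules of the two sides, with the left-hand side subtracted; two reaction energies within 1.0 kcal/mol of each other are too close to call; otherwise the more negative one is named as the lower; the same structures, those optimised at B3LYP-D3(BJ)/def2-SVP, are used at both levels.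

At B3LYP-D3(BJ)/def2-SVP, -65.7 kcal/mol is computed as the reaction energy of the trifluoroacetyl member, -61.0 kcal/mol as that of the cyclobutyl member; the two differ by 4.7 kcal/mol, with the trifluoroacetyl member the lower.

The trifluoroacetyl member has a reaction energy of -63.2 kcal/mol at ωB97M-V/def2-TZVP, the cyclobutyl member one of -60.3 kcal/mol; the two differ by 2.9 kcal/mol, with the trifluoroacetyl member the lower.

Run the cyclobutyl member's reaction forwards and the trifluoroacetyl member's backwards, on paper: the energy of that exchange is the cyclobutyl member's reaction energy less the trifluoroacetyl member's.

Putting ωB97M-V/def2-TZVP in place of B3LYP-D3(BJ)/def2-SVP shifts the trifluoroacetyl member's reaction energy by +2.5 kcal/mol and the cyclobutyl member's by +0.7 kcal/mol; the difference reads +4.7 kcal/mol at B3LYP-D3(BJ)/def2-SVP and +2.9 kcal/mol at ωB97M-V/def2-TZVP and so changes by 1.8 kcal/mol.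

The count for this class covers 570 pairs built from 377 reactions: signs aside, the median is 1.6 kcal/mol for a reaction energy's shift and 1.1 kcal/mol for a difference's change, and 2.0 kcal/mol bounds the change in eight pairs out of ten; for the 447 pairs that can be ranked at B3LYP-D3(BJ)/def2-SVP, the ranking at ωB97M-V/def2-TZVP is the same in 417, reversed in 1 and too close to call in 29; this pair is part of that count.

For a pair of the class that was not counted, carry the difference at B3LYP-D3(BJ)/def2-SVP over unchanged; eight times out of ten the difference at ωB97M-V/def2-TZVP lies within 2.0 kcal/mol of that; the lower member stays the lower in 417 of 447 pairs that can be ranked; single reaction energies are shifted more, but less than twice as much: 1.6 kcal/mol against 1.1 kcal/mol in the median; agreement between the two settings is counted; the accuracy of either level is a separate matter.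

The rule, applied to this pair, misses by 1.8 kcal/mol, within the 2.0 kcal/mol allowed; the trifluoroacetyl member stays the lower member, at B3LYP-D3(BJ)/def2-SVP and at ωB97M-V/def2-TZVP.

How often such an estimate holds was counted on some computed cases of the class; for further cases it may hold less often.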